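`FC(F)(F)c1cccc([CH2:6][C:3]Cl)c1`

Chlorine sits on C3 and an aryl ring on C6, the neighbouring carbon of the chain, in the step `FC(F)(F)c1cccc([CH2:6][C:3]Cl)c1>>FC(F)(F)c1cccc(/[CH:6]=[CH:3]/Cl)c1`. The step drawn here, read from left to right, is a 1,2-shift of hydrogen in a singlet carbene.

What is the molecule on the left? It is a benzene ring with two substituents, a trifluoromethyl group and, meta to it, a two-carbon side chain. C6 is the methylene carbon of that chain, and H6 is one of its two hydrogens. C3 is the carbene carbon at the end of the chain, and it holds the chlorine.

What is the molecule on the right? It is an isomer of the left one, a chloroalkene drawn as the trans form: the ring on C6 and the chlorine on C3 stand on opposite sides of the double bond.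

Which bonds change between the two sides? H6-C3 is the new bond on the product side, and H6-C6 is gone from it. C6-C3, drawn single on the left, rises to a double bond on the right.

Where do the hydrogens stand at the end? The carbene carbon C3 bears none on the left and carries the former H6 on the right, and C6 retains one hydrogen.

In this class one molecule becomes another; each reaction energy is the difference between the reactant and the product, each at its lowest located minimum: what the product side has, less what the reactant side has; energies, geometries and harmonic frequencies alike come from B3LYP-D3(BJ)/def2-SVP, gas phase; each species counts as an ideal gas at 1 atm, 298.15 K. The electronic reaction energy of this step, -64.0 kcal/mol, becomes -62.0 kcal/mol in free energy: the correction amounts to +2.0 kcal/mol. The number of molecules stays the same, so translation and nearly all rotation carry over: the entropy term alone comes to +0.5 kcal/mol; the remaining +1.5 kcal/mol of the correction comes from zero-point energy and thermal enthalpy.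

Whatever the class, over 14,077 computed steps in which one molecule becomes another, the largest with 26 non-hydrogen atoms, the middle one of the corrections is 0.0 kcal/mol; four in five stay between -1.7 kcal/mol and +2.8 kcal/mol; a step of an unknown class can go by its electronic reaction energy alone, give or take 2.8 kcal/mol. Narrowed to this class (117 counted steps) the median correction is +1.7 kcal/mol and four in five fall between +0.3 kcal/mol and +2.8 kcal/mol; the step told here stands inside that range. The reaction energy in free energy of a further step of this class is estimated by its electronic reaction energy plus 1.7 kcal/mol, the margin being 1.4 kcal/mol, as far as that range reaches from the median; the margins told here describe the correction's spread, not the reaction energy's accuracy.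

This step by the coarser rule: -64.0 kcal/mol unchanged, against -62.0 kcal/mol from the calculation, a gap of 2.0 kcal/mol, inside that rule's margin of 2.8 kcal/mol. With the class known, -64.0 kcal/mol plus 1.7 kcal/mol comes to -62.3 kcal/mol, which leaves 0.3 kcal/mol to the computed -62.0 kcal/mol, inside the class's margin of 1.4 kcal/mol; the nearer estimate is the class's.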